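For the step `CC(C)/[CH:5]=[N+:4](/C)[CH2-:1].CC[C:3]#[CH:6]>>CC[C:3]1=[CH:6][C@H:5](C(C)C)[N:4](C)[CH2:1]1`, where on the path does the transition state lie, and how high is the barrier?

The ring of atoms in which the bonds change holds five atoms: C1, N4 and C5 from `[CH2-:1]/[N+:4](C)=[CH:5]\C(C)C`, and C3 and C6 from `[CH:6]#[C:3]CC`. N4 carries a methyl group and stands between the methylene end C1 and C5. C5 bears an isopropyl group and one hydrogen, and C5-N4 is drawn as a double bond. In the alkyne, C3 bears an ethyl group, C6 bears the terminal hydrogen, and C6-C3 is drawn as a triple bond. The step drawn here, read from left to right, is a 1,3-dipolar cycloaddition of an azomethine ylide to an alkyne. By bond order is meant the Wiberg bond order in the IAO basis.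

Two bonds form, C5-C6 and C1-C3, and they close the ring of `CC[C:3]1=[CH:6][C@H:5](C(C)C)[N:4](C)[CH2:1]1`. C5, with its isopropyl group, is thus joined to the hydrogen-bearing C6, and C1 to the ethyl-bearing C3. C5-N4 drops to a single bond, and C6-C3 drops to a double bond. As drawn, N4 has a formal positive charge and C1 a formal negative charge in the reactant, and the structure on the right carries no formal charges. C5 is drawn there as a stereocentre.

Along the path the bonds change in one stage. The setting, unless another is named: electronic energy, B3LYP-D3(BJ)/def2-SVP, the gas phase, with a barrier measured from the complex of the two partners.

The pairs to look at along the path are C5 with C6 and C1 with C3. 2% into the stretch of the path in which the bonds change, the electronic energy at B3LYP-D3(BJ)/def2-SVP in the gas phase stands at 2.2 kcal/mol above the complex of the two partners; C5-C6 is 2.77 Å long (bond order 0.07), C1-C3 is 2.82 Å long (0.07).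

Where does the transition state lie? 26% of the stretch of the path in which the bonds change lies before the transition state.

How high is the barrier at that point? The climb to this saddle point comes out as a barrier of 4.3 kcal/mol above the complex of the two partners, in electronic energy at B3LYP-D3(BJ)/def2-SVP in the gas phase. Beside it stands a barrier of 5.8 kcal/mol above the complex of the two partners, in electronic energy at ωB97M-V/def2-TZVP//B3LYP-D3(BJ)/def2-SVP in the gas phase.

How far have the two forming bonds come there? The two forming bonds have made 19% of their change in bond order at the transition state, on average: by that measure (under 40% early, over 60% late) it is early; where it lies on the way, in per cent of the stretch, is another measure.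

Beyond the saddle point, C5-C6 and C1-C3 are again the bonds to look at. 76% into the stretch of the path in which the bonds change, the electronic energy at B3LYP-D3(BJ)/def2-SVP in the gas phase stands at 34.2 kcal/mol below the complex of the two partners; C5-C6 is 1.92 Å long (bond order 0.81), C1-C3 is 1.81 Å long (0.85).

The point at 76% of that stretch is not the path's end: its energy stands 44.5 kcal/mol above the minimum at the product end of the path. The step has a -78.7 kcal/mol reaction energy between the minima at the two ends of the path, in electronic energy at B3LYP-D3(BJ)/def2-SVP in the gas phase.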